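`N#C[C:11]1=[CH:8][C@:6]2(c3ccccc3)[CH2:5][CH2:3][C@H:4]1[CH:2]=[CH:10]2`

A phenyl group sits on C6 and a cyano group on C11 in the reaction `N#C[C:11]1=[CH:8][C@:6]2(c3ccccc3)[CH2:5][CH2:3][C@H:4]1[CH:2]=[CH:10]2>>N#C[c:11]1[cH:4][cH:2][cH:10][c:6](-c2ccccc2)[cH:8]1.[CH2:3]=[CH2:5]`. The step drawn here, read from left to right, is a retro-Diels-Alder loss of an alkene from a bicyclooctadiene to an arene. The reactant is a bicyclic nitrile with C6 and C4 as its bridgeheads. Three bridges of two carbons each join them: C8 and C11, linked by a double bond; C10 and C2, also linked by a double bond; and the methylene pair C5 and C3, linked by a single bond. Bridgehead C6 carries the phenyl group and no hydrogen, whereas bridgehead C4 carries one hydrogen. C11, the neighbour of C4, bears the cyano group, and C8, the neighbour of C6, bears one hydrogen. C10 and C2 bear one hydrogen each. The product side holds two molecules. One is ethene, made up of C3 and C5 with their hydrogens. The other is a benzonitrile with a phenyl substituent, whose ring consists of the two bridgeheads and the four carbons of the unsaturated bridges. C8 stands between the carbons bearing the two groups, which places them meta to each other. C6-C5 breaks and C4-C3 breaks. No new bond joins two atoms that are unbonded in the reactant. C3-C5 rises to a double bond. C6-C10, C6-C8, C2-C4 and C4-C11, drawn single in the reactant, are ring bonds of the arene, and C10-C2 and C11-C8, drawn double in the reactant, are ring bonds of it too. By reaction energy is meant the difference between the separate, relaxed molecules of the two sides; all energies are electronic energies in the gas phase; one set of geometries, optimised at B3LYP-D3(BJ)/def2-SVP, serves both levels. This step's reaction energy is -12.9 kcal/mol at B3LYP/def2-SVP and -4.2 kcal/mol at B3LYP-D3(BJ)/def2-SVP: a shift of +8.7 kcal/mol. In this class, with 149 steps counted, the median shift is +8.0 kcal/mol and eight of ten fall between +7.2 kcal/mol and +9.4 kcal/mol; among those counted, this step lies inside that span. For a further step in this class, the estimate of the reaction energy at B3LYP-D3(BJ)/def2-SVP is the value at B3LYP/def2-SVP plus 8.0 kcal/mol, with a margin of 1.4 kcal/mol, that span's farthest reach from its median; the margin tells how well the one level can stand in for the other in this class, not how accurate either is. On this step: -12.9 kcal/mol plus 8.0 kcal/mol gives -4.9 kcal/mol, where B3LYP-D3(BJ)/def2-SVP gives -4.2 kcal/mol, a gap of 0.7 kcal/mol, inside the margin.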